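I start with the drawing, the whole step in one line: `C[C:4]#[N+:7][CH2-:2].COC[C:6](C)=[CH2:3]>>COC[C@:6]1(C)[C:4](C)=[N:7][CH2:2][CH2:3]1`. C4 carries a methyl group and is bonded to N7. N7 holds the positive formal charge and stands between C4 and C2. C2 is a bare methylene end with the negative formal charge. On the other molecule, C3 is a bare terminal methylene as well, and C6 carries a methyl group and a methoxymethyl group. C3 and C6 are joined by the double bond.

Now I pair the ends. The drawn product joins the two carbons that carry groups, and it joins the two methylene carbons. Two bonds form, C4-C6 and C2-C3. C6-C3 drops to a single bond, and C4-N7 drops from a triple to a double bond. The product holds a ring of five atoms, and C6 in that ring has four carbon neighbours. The step drawn here, read from left to right, is a 1,3-dipolar cycloaddition of a nitrile ylide to an alkene.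

On to the energy. The saddle point and the minima on both sides come from one optimisation, at B3LYP-D3(BJ)/def2-SVP. Two other levels are single points on those structures: ωB97X-D/6-311+G(d,p) and ωB97X-D/def2-TZVP. My questions are plain. What does each of these two levels do to the barrier? How high is the barrier at each of the three? What is the reaction energy at each?

I fix the convention here: unless the sentence names something else, read every energy as electronic energy at B3LYP-D3(BJ)/def2-SVP in the gas phase and every barrier as measured from the separated molecules.

I take the two other levels in turn, starting with ωB97X-D/6-311+G(d,p). With B3LYP-D3(BJ)/def2-SVP as the reference, ωB97X-D/6-311+G(d,p)//B3LYP-D3(BJ)/def2-SVP gives a barrier, counted from the separated molecules, that is 2.7 kcal/mol higher, in electronic energy in the gas phase. Next I take ωB97X-D/def2-TZVP, same functional, another basis set. With B3LYP-D3(BJ)/def2-SVP as the reference, ωB97X-D/def2-TZVP//B3LYP-D3(BJ)/def2-SVP gives a barrier, counted from the separated molecules, that is 3.9 kcal/mol higher, in electronic energy in the gas phase.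

Both shifts are in hand. Now the barriers themselves, in the same order, with the optimisation's own level at the head. Keeping the structures of the saddle point and of the minima on both sides as B3LYP-D3(BJ)/def2-SVP gave them, the barrier in electronic energy above the separated molecules in the gas phase is 4.4 kcal/mol at B3LYP-D3(BJ)/def2-SVP, 7.1 kcal/mol at ωB97X-D/6-311+G(d,p) and 8.3 kcal/mol at ωB97X-D/def2-TZVP.

That leaves the two sides of the step, the separate starting molecules and the ring. I begin with a -71.2 kcal/mol reaction energy at B3LYP-D3(BJ)/def2-SVP in the gas phase, in electronic energy, between the separate, relaxed molecules of the two sides. Next to it stands a -77.8 kcal/mol reaction energy at ωB97X-D/6-311+G(d,p)//B3LYP-D3(BJ)/def2-SVP in the gas phase, in electronic energy, between the separate, relaxed molecules of the two sides. The third level gives a -75.4 kcal/mol reaction energy at ωB97X-D/def2-TZVP//B3LYP-D3(BJ)/def2-SVP in the gas phase, in electronic energy, between the separate, relaxed molecules of the two sides.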